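`CC[C:1]#[N+:9][CH2-:8].CC(=O)O[CH:5]=[CH2:3]>>CC[C:1]1=[N:9][CH2:8][CH2:3][C@H:5]1OC(C)=O`

`CC[C:1]#[N+:9][CH2-:8].C1CC1[CH:5]=[CH2:3]>>CC[C:1]1=[N:9][CH2:8][CH2:3][C@H:5]1C1CC1`

The two reactions shown share their class: either one, taken from left to right as drawn, is a 1,3-dipolar cycloaddition of a nitrile ylide to an alkene.

Both reactions start from the same ylide: C1 carries an ethyl group, N9 links C1 to the methylene end C8, and the formal charges stand positive on N9 and negative on C8. The partner on the left-hand side is in each case a terminal alkene, with the double bond C5-C3 and C3 as its unsubstituted end. The right-hand side of each reaction holds a single molecule, built on a five-membered ring with one nitrogen atom. That molecule has two bonds that the left-hand side lacks: C1-C5 forms and C8-C3 forms, closing the ring through C1, C5, C3, C8 and N9. No bond is gone as drawn. C5-C3 drops to a single bond, the carbon-nitrogen triple bond of the ylide appears as a double bond in the ring, and both formal charges are gone. The one group that is changed stands on C5. In the acetoxy member it is the acetoxy group, bound through its ester oxygen; in the cyclopropyl member it is the cyclopropyl group, bound through one of its carbons. On each side, then, the group sits directly on an atom whose bonds change: an alkene carbon on the left, and on the right a ring carbon bonded to C1 and C3.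

A difference of 1.0 kcal/mol or less is too close to call; above that, the lower reaction energy is the more negative or less positive one; in the solvent model no structure is relaxed again: reactants and products stand as optimised in the gas phase; a reaction energy is, for both members, the difference between the separate, relaxed molecules of the two sides, left-hand side subtracted from right-hand side; the level B3LYP-D3(BJ)/def2-SVP and electronic energy are common to the four reaction energies.

In the gas phase the acetoxy member shows a reaction energy of -72.1 kcal/mol, the cyclopropyl member one of -71.2 kcal/mol, 0.9 kcal/mol from each other: no lower member is named.

The acetoxy member has a reaction energy of -71.7 kcal/mol in a conductor-like polarizable continuum model of acetonitrile, the cyclopropyl member one of -70.6 kcal/mol; the difference comes to 1.1 kcal/mol, and the lower value belongs to the acetoxy member.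

The difference, the cyclopropyl member's reaction energy less the acetoxy member's, is what a formal exchange would cost or give: the cyclopropyl member's reaction forwards together with the acetoxy member's backwards.

From the gas phase to the conductor-like model of acetonitrile, +0.4 kcal/mol is the shift of the acetoxy member's reaction energy and +0.6 kcal/mol that of the cyclopropyl member's; the difference between the two changes by 0.2 kcal/mol, from +0.9 kcal/mol to +1.1 kcal/mol.

The count for this class covers 328 pairs built from 315 reactions: the median shift of a reaction energy is 0.5 kcal/mol in size, the median change of a difference 0.4 kcal/mol; eight in ten differences change by 0.7 kcal/mol or less; 225 pairs can be ranked in the gas phase, and in the conductor-like model of acetonitrile the ranking is unchanged in 216, reversed in none and lost, as too close, in 9; this pair is one of the pairs counted for the class.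

If a pair is a new one of this class, the difference in the gas phase serves as the estimate in the conductor-like model of acetonitrile, to within 0.7 kcal/mol eight times out of ten; the ranking is kept in 216 of 225 ranked pairs; one reaction energy alone shifts by 0.5 kcal/mol in the median, more than the 0.4 kcal/mol of a difference but short of double; the 0.7 kcal/mol reflects how the differences scatter, not how accurate the continuum model is.

Held against that rule, this pair's difference changes by 0.2 kcal/mol, within the rule's 0.7 kcal/mol; no ranking can be given in the gas phase; in the conductor-like model of acetonitrile the acetoxy member is the lower.

How often such an estimate holds was counted on some computed cases of the class; for further cases it may hold less often.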